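I start with the drawing: `CO[CH2:3][C@:2](OC)([O-:9])[C:7](C)=[O:4]>>CO[CH2:3][C@@:7](C)([C:2](OC)=[O:9])[O-:4]`. On the left, C2 carries three things: a methoxy group, the oxide oxygen O9 and the methylene carbon C3, which has its own methoxy group. Next to C2 stands C7, a ketone carbon with a methyl group and the carbonyl oxygen O4. On the right, C7 carries C3, the methyl group and the oxide oxygen O4. C2 is now the carbonyl carbon of a methyl ester, with O9 as its carbonyl oxygen and its methoxy group kept. I commit to the bonds. C3-C7 forms and C2-C3 breaks. O9-C2 rises to a double bond and C7-O4 drops to a single bond.

As drawn, from left to right, this step is a 1,2-shift of a carbon group in the alkoxide adduct of an aliphatic 1,2-diketone, the migration step of the benzilic ester rearrangement.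

How high is the climb? I take the forecast from the structures alone. The forecaster reasoned that the lone pair on O9 would push C3 off C2 and that the carbonyl at C7 would accept it. The forecaster judged that the methoxy oxygen would help C3 bear partial positive character in the bridge. It expected the methyl ketone to be a reasonably electrophilic partner. The forecaster concluded that the barrier would sit in the usual range for anionic shifts of this sort.

And the two ends? The forecaster argued that the ester would gain stabilisation from an alkoxy group conjugated with its carbonyl. It thought that two oxygens on C2 would burden the starting oxide. It expected the ester carbonyl to stabilise the oxide on C7 moderately. The forecaster concluded that the step would run clearly downhill.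

That is the case from the drawing. Now I want energies, so I fix what they mean. Unless something else is named, an energy here is an electronic energy at ωB97M-V/def2-TZVP on geometries from B3LYP-D3(BJ)/ma-def2-SVP (with p functions on hydrogen) in a conductor-like polarizable continuum model of water, and a barrier is counted from the reactant at its lowest located minimum; the geometries were optimised in that medium too.

The barrier comes first. The calculation lands on a barrier of 24.0 kcal/mol in electronic energy above the reactant at its lowest located minimum at ωB97M-V/def2-TZVP//B3LYP-D3(BJ)/ma-def2-SVP (with p functions on hydrogen) in a conductor-like polarizable continuum model of water. The blind forecast of 20.0 kcal/mol for the barrier in electronic energy above the reactant at its lowest located minimum at ωB97M-V/def2-TZVP//B3LYP-D3(BJ)/ma-def2-SVP (with p functions on hydrogen) in a conductor-like polarizable continuum model of water was 4.0 kcal/mol too low.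

I keep the geometries and change the method. On the geometries optimised at B3LYP-D3(BJ)/ma-def2-SVP (with p functions on hydrogen), the saddle point's and those of the minima on both sides, the barrier in electronic energy above the reactant at its lowest located minimum in a conductor-like polarizable continuum model of water comes to 19.9 kcal/mol at B3LYP-D3(BJ)/ma-def2-SVP (with p functions on hydrogen), 19.8 kcal/mol at PBE0-D3(BJ)/def2-TZVP, 22.6 kcal/mol at ωB97X-D/def2-TZVP and 24.0 kcal/mol at ωB97M-V/def2-TZVP.

Now the surrounding medium. Going from the gas phase to a conductor-like polarizable continuum model of dichloromethane at B3LYP-D3(BJ)/ma-def2-SVP (with p functions on hydrogen), both on the geometries optimised in a conductor-like polarizable continuum model of water, in electronic energy, raises the barrier, counted from the reactant at its lowest located minimum, by 3.0 kcal/mol. Next, going from the gas phase to a conductor-like polarizable continuum model of acetonitrile at B3LYP-D3(BJ)/ma-def2-SVP (with p functions on hydrogen), both on the geometries optimised in a conductor-like polarizable continuum model of water, in electronic energy, raises the barrier, counted from the reactant at its lowest located minimum, by 3.4 kcal/mol. Last, going from the gas phase to a conductor-like polarizable continuum model of water at B3LYP-D3(BJ)/ma-def2-SVP (with p functions on hydrogen), both on the geometries optimised in a conductor-like polarizable continuum model of water, in electronic energy, raises the barrier, counted from the reactant at its lowest located minimum, by 3.4 kcal/mol.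

Where does the step lead? The path has a reaction energy in electronic energy between the minima at the two ends of the path at ωB97M-V/def2-TZVP//B3LYP-D3(BJ)/ma-def2-SVP (with p functions on hydrogen) in a conductor-like polarizable continuum model of water that comes to -11.3 kcal/mol. The step shows a reaction energy in electronic energy between the minima at the two ends of the path at B3LYP-D3(BJ)/ma-def2-SVP (with p functions on hydrogen) in a conductor-like polarizable continuum model of water that comes to -11.0 kcal/mol. The reaction carries a reaction energy in electronic energy between the separate, relaxed molecules of the two sides at ωB97M-V/def2-TZVP//B3LYP-D3(BJ)/ma-def2-SVP (with p functions on hydrogen) in a conductor-like polarizable continuum model of water that comes to -6.7 kcal/mol. The blind forecast of -12.0 kcal/mol for the reaction energy in electronic energy between the separate, relaxed molecules of the two sides at ωB97M-V/def2-TZVP//B3LYP-D3(BJ)/ma-def2-SVP (with p functions on hydrogen) in a conductor-like polarizable continuum model of water was 5.3 kcal/mol too low.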